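Seeing `c1(/C=C2/C(=O)N(c3c(cccc3Cl)Cl)[c:3]3[cH:8][cH:6]ccc23)c(nc2c(cc(cc2)C)c1)Cl.[C:1](F)(F)F>>C1C=[CH:6][C@H:8]([C:1](F)(F)F)[C:3]2C=1/C(=C\c1c(nc3ccc(cc3c1)C)Cl)C(=O)N2c1c(Cl)cccc1Cl`, the forecaster thought of a strongly electrophilic radical meeting an unsubstituted ring carbon, C8. What happens here is an addition of a small carbon radical to a ring carbon of a six-membered aromatic ring. In the drawing, C1 is the radical carbon with its three fluorines, and C8 carries a hydrogen and is bonded to C3 and C6. C3 carries the amide nitrogen of the five-membered ring. One bond forms, C8-C1, and the drawn product has its unpaired electron on C3.

The forecaster reasoned that the unpaired electron would spread over the ring. It reasoned that the nitrogen on C3 should moderately favour attack by an electron-poor radical. The conjugated alkylidene group was thought to offset part of that benefit. The forecaster judged the addition clearly exothermic because of the strong new bond. The forecaster concluded that the transition state should be early, with only slight pyramidalisation at C8. It expected the electronic part of the barrier to be low. The forecaster argued that the free energy barrier from separated species would be dominated by the entropy lost in joining two molecules. The forecaster inferred that the early character meant a long forming bond.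

From here on, gas-phase free energy (low modes after Grimme, 1 atm and 298 K) is meant, measured from the separated molecules. A neural network potential named OrbMol v2 yielded coordinates and energies.

Consider the two ring bonds at C8, aromatic in the drawn reactant and single in the drawn product. The computation yields C3-C8 measuring 1.38 Å at the path's reactant end and C8-C6 measuring 1.39 Å at the reactant end of the path. Next comes C3-C8 measuring 1.40 Å in the transition structure, with C8-C6 measuring 1.42 Å at the saddle. Then the optimised structures show a C3-C8 distance of 1.49 Å at the product end, with C8-C6 of length 1.51 Å at the end of the path.

The new bond is the one distance that the forecast named. The computed structures show C8-C1 at 1.54 Å at the path's end. Then comes C8-C1 measuring 2.22 Å at the saddle. The forecast of 2.33 Å for C8-C1 lay 0.11 Å too long.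

Two energies remain to be set against the structures. The balance of the step comes out as a -9.9 kcal/mol reaction energy, between the separated, relaxed molecules of the two sides. The climb to the saddle point is a 15.4 kcal/mol barrier. The blind forecast of 11.0 kcal/mol for the barrier turned out 4.4 kcal/mol too low. The barrier is that of one initial conformer. The potential was fitted to ωB97M-V/def2-TZVPD. The energy of the separated reactants was raised by four tenths of a kcal/mol, to agree with DFT on related steps.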